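`CC(=O)[N-:4][N+:8](C)=[CH2:9].FC(F)[C:1]#[CH:2]`

C9-C2 and N4-C1 have to be made, and the multiple bonds C9-N8 and C2-C1 each have to give up one bond: `CC(=O)[N-:4][N+:8](C)=[CH2:9].FC(F)[C:1]#[CH:2]>>CC(=O)[N:4]1[N:8](C)[CH2:9][CH:2]=[C:1]1C(F)F`. The step drawn here, read from left to right, is a 1,3-dipolar cycloaddition of an azomethine imine to an alkyne. The azomethine imine is an open chain built on two nitrogens bonded to each other. N4 carries the formal negative charge and the acetyl group. N8 carries the formal positive charge and a methyl group, and it is double-bonded to C9, a methylene end with two hydrogens. The alkyne has three carbons in all. C2 is its terminal carbon and bears one hydrogen, and C1 is the inner alkyne carbon and bears the difluoromethyl group. The methylene carbon C9 bonds to the terminal carbon C2, and the acylated nitrogen N4 bonds to C1, the carbon with the difluoromethyl group. C9-N8 drops to a single bond, and C2-C1 drops to a double bond. The product is a five-membered ring with both formal charges gone: N4 and N8 are now uncharged ring nitrogens, C9 is a ring methylene, and C1 and C2 are the two alkene carbons of the ring. Harmonic frequencies, geometries and energies all come from B3LYP-D3(BJ)/def2-SVP; ideal gases, 1 atm each, 298.15 K; both barriers are heights above the separated molecules; throughout this class two molecules meet at the saddle point. To reach a free energy of activation the electronic barrier is corrected for zero-point energy, for thermal enthalpy and, through minus the temperature times its change, for entropy. The electronic barrier of this step, 3.9 kcal/mol, becomes 17.6 kcal/mol in free energy: the correction amounts to +13.7 kcal/mol. By itself the entropy term is +13.0 kcal/mol: two molecules that moved freely are one unit at the saddle point, and that motion is now vibration. The corrections of 392 counted steps of the class have a median of +13.9 kcal/mol; four fifths lie from +12.7 kcal/mol to +15.4 kcal/mol; the step told here lies inside that range. Expect a further step's barrier in free energy to be its electronic barrier plus 13.9 kcal/mol, with a margin of 1.5 kcal/mol, as in at least four of five counted steps of the class. Tried on this step: 3.9 kcal/mol and 13.9 kcal/mol add up to 17.8 kcal/mol; the calculation gives 17.6 kcal/mol: 0.2 kcal/mol off, inside the margin.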